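`C[C:3]#[N+:5][CH2-:6].C/[CH:1]=[CH:2]/CC#N>>C[C:3]1=[N:5][CH2:6][C@@H:2](CC#N)[C@@H:1]1C`

`C[C:3]#[N+:5][CH2-:6].C/[CH:1]=[CH:2]/C1CCC1>>C[C:3]1=[N:5][CH2:6][C@@H:2](C2CCC2)[C@@H:1]1C`

As drawn, from left to right, either reaction is a 1,3-dipolar cycloaddition of a nitrile ylide to an alkene.

Same in both, the cyanomethyl member and the cyclobutyl member alike: the nitrile ylide, a three-atom chain of C3, N5 and C6. C3 carries a methyl group, N5 in the middle has the formal plus charge, and C6 is a methylene end with the formal minus charge. The alkene core is shared as well: C1 and C2 are joined by a trans double bond, and C1 carries a methyl group. Two bonds form, C3-C1 and C6-C2, and C1-C2 drops to a single bond. As drawn, no bond breaks. The carbon-nitrogen triple bond of the ylide is drawn as a double bond in the product.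

One group changes, and it stands directly on C2, an atom that takes a new bond. In the cyanomethyl member this is a methylene carrying a cyano group. In the cyclobutyl member it is a four-membered carbon ring, attached through one ring carbon.

Each product is a five-membered ring holding one nitrogen and the carbon-nitrogen double bond. The ring runs through C3, N5, C6, C2 and C1, with methyl groups on C3 and C1 and the changed group on C2.

The barriers are given in electronic energy, in the gas phase; either member's barrier starts from the separated molecules; a gap is called only where it is larger than 1.0 kcal/mol; each structure is the one optimised at B3LYP-D3(BJ)/def2-SVP, whatever the level of its energy.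

For the cyanomethyl member the barrier at B3LYP-D3(BJ)/def2-SVP is 2.7 kcal/mol, for the cyclobutyl member it is 5.3 kcal/mol; the cyanomethyl member's is the lower by 2.6 kcal/mol.

The cyanomethyl member comes to a barrier of 4.7 kcal/mol at B3LYP-D3(BJ)/def2-TZVP, the cyclobutyl member to one of 7.3 kcal/mol: the two lie 2.6 kcal/mol apart, and the cyanomethyl member has the lower barrier.

The change from B3LYP-D3(BJ)/def2-SVP to B3LYP-D3(BJ)/def2-TZVP moves the cyanomethyl member's barrier by +2.0 kcal/mol and the cyclobutyl member's by +2.0 kcal/mol; the gap, the cyclobutyl member's barrier less the cyanomethyl member's, stays at +2.6 kcal/mol: unchanged to the tenth.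

Taking the counted pairs of the class together, 128 pairs of 130 reactions, the same change of level moves a barrier by 2.0 kcal/mol in the median and a pair's gap by 0.2 kcal/mol, sizes without sign; eight of ten gaps move by 0.5 kcal/mol or less; where the gap is called at B3LYP-D3(BJ)/def2-SVP, in 94 pairs, the order holds at B3LYP-D3(BJ)/def2-TZVP in 92, turns in none and is too close to call in 2; this pair is one of those counted.

Should a further pair of this class come up, the gap at B3LYP-D3(BJ)/def2-TZVP is usually found within 0.5 kcal/mol of the gap at B3LYP-D3(BJ)/def2-SVP; a barrier by itself moves by 2.0 kcal/mol in the median, at least twice as far as a gap (0.2 kcal/mol); what is counted is what the change of level does to a pair's gap, not the error of either level.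

Here the gap moves by 0.0 kcal/mol, which is within the allowance of 0.5 kcal/mol; the order of the two holds, with the cyanomethyl member the lower at B3LYP-D3(BJ)/def2-SVP as at B3LYP-D3(BJ)/def2-TZVP.

How often such an estimate holds was counted on some computed cases of the class; for further cases it may hold less often.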